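`FC(F)(F)OC[C:4]1([Cl:3])[N:7]=[N:5]1>>FC(F)(F)OC[C:4][Cl:3].[N:7]#[N:5]`

`CC(C)OC[C:4]1([Cl:3])[N:7]=[N:5]1>>CC(C)OC[C:4][Cl:3].[N:7]#[N:5]`

The pair shown is made of two reactions of a single class: from left to right as drawn, a loss of dinitrogen from a diazirine to a carbene each time.

One swap separates the two structures: the trifluoromethoxy group of the trifluoromethoxy member is an isopropoxy group in the isopropoxy member. Notes for later, both reactions at once. Left-hand side: one molecule each, built on a three-membered ring of C4, N5 and N7, with a double bond between the two nitrogens. C4 is the ring carbon, and it carries Cl3 and a methylene carbon. Right-hand side: two molecules each. One is dinitrogen, made of N5 and N7. The other is the carbene, with C4 bonded to Cl3 and the methylene carbon and to no nitrogen. Gone on the right: C4-N7 and C4-N5, and with them the ring. New on the right: a third bond between N7 and N5, which are drawn triple-bonded there. Now the swapped group. In both members, on both sides, it is attached through its oxygen to the methylene carbon, and that carbon is the neighbour of C4. The group therefore sits not on an atom whose bonds change but on a neighbour of one.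

The same structures, those optimised in the gas phase, are used in both media; for both members the reaction energy is taken between the separate, relaxed molecules of the two sides, right-hand side less left-hand side; what is compared throughout is the electronic reaction energy at B3LYP-D3(BJ)/def2-SVP; reaction energies are ranked with their signs, the more negative being the lower, and not ranked at 1.0 kcal/mol or less apart.

The reaction energies in the gas phase are 11.7 kcal/mol (the trifluoromethoxy member) and 13.5 kcal/mol (the isopropoxy member); the two differ by 1.8 kcal/mol, with the trifluoromethoxy member the lower.

In a conductor-like polarizable continuum model of toluene, 10.5 kcal/mol is computed as the reaction energy of the trifluoromethoxy member, 12.2 kcal/mol as that of the isopropoxy member; the difference comes to 1.7 kcal/mol, and the lower value belongs to the trifluoromethoxy member.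

The difference, the isopropoxy member's reaction energy less the trifluoromethoxy member's, is what a formal exchange would cost or give: the isopropoxy member's reaction forwards together with the trifluoromethoxy member's backwards.

As the medium changes, the trifluoromethoxy member's reaction energy shifts by -1.2 kcal/mol, the isopropoxy member's by -1.3 kcal/mol; with its sign, the difference is +1.8 kcal/mol before and +1.7 kcal/mol after the change, 0.1 kcal/mol apart.

Within the class (75 counted pairs from 57 reactions), the median shift of a reaction energy is 0.9 kcal/mol in size, the median change of a difference 0.1 kcal/mol; eight in ten differences change by 0.3 kcal/mol or less; for the 55 pairs that can be ranked in the gas phase, the ranking in the conductor-like model of toluene is the same in 54, reversed in none and too close to call in 1; that count includes this pair.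

In the case of one more pair from this class, estimate the difference in the conductor-like model of toluene by the one in the gas phase; eight times out of ten the two lie within 0.3 kcal/mol; the ranking is kept in 54 of 55 ranked pairs; one reaction energy alone shifts by 0.9 kcal/mol in the median, at least double the 0.1 kcal/mol of a difference; the accuracy of the continuum model is not what these counts test.

This pair's own difference changes by 0.1 kcal/mol between the two settings, within the rule's 0.3 kcal/mol; in the gas phase as in the conductor-like model of toluene, the lower reaction energy belongs to the trifluoromethoxy member.

How often such an estimate holds was counted on some computed cases of the class; for further cases it may hold less often.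

B3LYP-D3(BJ)/def2-SVP puts the gas-phase reaction energies too high: on the same geometries ωB97M-V/def2-TZVP gives +5.5 kcal/mol for the trifluoromethoxy member and +7.4 kcal/mol for the isopropoxy member.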